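`[Pd:6]<-1([c:5]2c(NNC(c3ccc(cc3)Br)=O)c(ccc2)Br)(<-[CH2:3]=[CH2:2]1)(<-[P:4](c1ccccc1-c1ccccc1)(C(C)(C)C)C(C)(C)C)[Br:1]`

The organic partner is an aryl group bound to Pd6 through C5, its ring bearing a hydrazide chain on the carbon beside C5 and a bromine on the carbon after that; ethene, C2-C3, is held side-on by the same metal. The step reads `[Pd:6]<-1([c:5]2c(NNC(c3ccc(cc3)Br)=O)c(ccc2)Br)(<-[CH2:3]=[CH2:2]1)(<-[P:4](c1ccccc1-c1ccccc1)(C(C)(C)C)C(C)(C)C)[Br:1]>>[Pd:6]1([Br:1])(<-[c:5]2(c(c(Br)ccc2)NNC(=O)c2ccc(Br)cc2)[CH2:3][CH2:2]1)<-[P:4](c1c(cccc1)-c1ccccc1)(C(C)(C)C)C(C)(C)C`. The step is an insertion of an alkene into a bond between palladium and an aryl carbon. What else does the metal hold? At the start Pd6 holds a biphenylyl di-tert-butylphosphine and bromide. The source of the structures and energies is a neural network potential named OrbMol v2. In the drawing C5-C3 forms while Pd6-C3 breaks and Pd6-C5 loosens; C2-C3 drops from a double to a single bond, and Pd6-C2 becomes a σ bond. On Pd6, C5 lies opposite Br1 at the start and C2 opposite P4 at the end, and no rearranged form was examined. The alkene starts in the plane of the other ligands, so no turn from an upright form is in the barrier. At the end C5 still fills a site on Pd6, and the drawing gives this looser hold as an arrow.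

The forecaster was given the drawing, the kind of step, the method and a note on the starting form, and no number. The forecaster reasoned that the alkene already stood beside the aryl, ready to insert with no prior rearrangement. It took the strongly donating phosphine opposite the alkene to weaken the alkene's hold, yet judged a neutral centre a less eager inserter than a cationic one, and this pointed to a moderate barrier. It read the groups on the ring as holding the aryl roughly upright to the coordination plane, an orientation it judged suited to migration. It also thought that crowding from the phosphine would help close the angle between aryl and alkene, leaving the barrier a little below that of an unhindered neutral case. It pictured a ring-like saddle point, fairly early to middle, with C5 staying attached and Pd6-C5 stretching only a little. In the product it saw a new carbon-carbon bond replacing the alkene hold and the aryl-metal bond, with a weak contact to C5 partly filling the vacant site. Despite the unsaturated metal, it judged the overall change clearly downhill.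

The calculation found this geometry. At the top C5-C3 is 1.99 Å; it is 2.72 Å at the outset and 1.53 Å at the finish. For C5-C3 in the transition structure the guess was 2.00 Å, 0.01 Å too long. Pd6-C5 is 2.01 Å at the outset and 2.14 Å at the top. The guess of 2.13 Å for Pd6-C5 in the transition structure proved 0.01 Å too short. Pd6-C3 passes from 2.46 Å through 2.44 Å at the top to 2.73 Å. C2-C3 goes from 1.35 Å at the outset to 1.41 Å at the top and to 1.51 Å at the finish. At the top Pd6-P4 reads 2.45 Å; it is 2.34 Å at the outset and 2.55 Å at the finish. At the outset the angle C5-Pd6-C2 is 106°, at the top 86°. Pd6-C2 is 2.10 Å at the top and 2.03 Å at the finish. OrbMol v2 imitates ωB97M-V/def2-TZVPD, and a small network trained at that level on like steps corrected the electronic energies. Pd6-Br1 is 2.57 Å at the outset, 2.50 Å at the top and 2.45 Å at the finish. Gas-phase electronic energy is meant, measured from the starting minimum, unless noted. The insertion has a barrier of 12.8 kcal/mol in electronic energy. The path was traced from one starting conformer. For the barrier in electronic energy the guess was 15.0 kcal/mol, 2.2 kcal/mol too high. The correction enters the electronic energy only, and the thermal terms are the potential's own. The calculation also gives a free energy barrier of 13.3 kcal/mol at 298 K and one atmosphere (low modes treated after Grimme). The step ends 6.3 kcal/mol below its start in electronic energy. For the end minus the start in electronic energy the forecast stood at -13.0 kcal/mol, 6.7 kcal/mol too low. The end complex faces a barrier of 19.1 kcal/mol in electronic energy for the way back. The free energy of the step at 298 K comes to -5.9 kcal/mol. Only this step of the cycle was computed.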